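When `O=[C:7]=[C:6](Cl)Cl` meets `C1COC(C[C:2]#[CH:1])O1`, which alkyne carbon bonds to which ketene carbon, and how high is each barrier?

Start with the bonds, by their labels. The ketene brings C7, its carbonyl carbon, and C6, the carbon with two chlorines. The alkyne brings C1, which carries the hydrogen, and C2, which carries the side chain. Two new bonds have to form, and there are two ways of pairing these four atoms. On the unsubstituted carbon to carbonyl carbon path, C7-C1 and C6-C2 form: `O=[C:7]=[C:6](Cl)Cl.C1COC(C[C:2]#[CH:1])O1>>O=[C:7]1[C:6](Cl)(Cl)[C:2](CC2OCCO2)=[CH:1]1`. On the substituted carbon to carbonyl carbon path, C7-C2 and C6-C1 form: `O=[C:7]=[C:6](Cl)Cl.C1COC(C[C:2]#[CH:1])O1>>O=[C:7]1[C:6](Cl)(Cl)[CH:1]=[C:2]1CC1OCCO1`. As drawn, no bond breaks on either path. C6-C7 drops to a single bond. C1-C2 is drawn triple in the alkyne and double in each product.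

Each product holds a four-membered ring. Compare `O=C1C=C(CC2OCCO2)C1(Cl)Cl` with `O=C1C(CC2OCCO2)=CC1(Cl)Cl`. In the one, the ring carbon with the side chain is bonded to the carbon with two chlorines, and the ring carbon with the hydrogen is bonded to the carbonyl carbon. In the other, these two places are swapped. The atoms are the same on both sides of the fork, and only the pairing differs.

Now for what is open. Charges are IAO charges and bond orders are Wiberg bond orders in the IAO basis, at B3LYP-D3(BJ)/def2-SVP. How far have the new bonds come at each transition state, and which of the two has come further? How do the charges on the reacting carbons compare? How high is each barrier, and what goes along with it?

Begin with what the two transition states share. The transition state is early in both paths, and the two paths are about the same in the charge on C6 and the charge on C7, all at the transition state. Then take the paths one at a time, and ask of each which new bond has come further. At the transition state of the unsubstituted carbon to carbonyl carbon path, C7-C1 is further along than C6-C2, and the two forming bonds have made 25% of their change in bond order on average at the transition state of the unsubstituted carbon to carbonyl carbon path. Turning to the rival pairing, C7-C2 is further along than C6-C1 at the transition state of the substituted carbon to carbonyl carbon path, and the two forming bonds have made 36% of their change in bond order on average at the transition state of the substituted carbon to carbonyl carbon path.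

The alkyne carbons come next, path by path. The calculation has C1 with a charge of -0.18 e at the transition state of the unsubstituted carbon to carbonyl carbon path and C2 with a charge of 0.12 e. The rival structure has C2 with a charge of 0.03 e at the transition state of the substituted carbon to carbonyl carbon path and C1 with a charge of -0.09 e.

That brings us to the energies. Energies are given in electronic energy at ωB97M-V/def2-TZVP//B3LYP-D3(BJ)/def2-SVP in the gas phase and a barrier is counted from the separated molecules, unless something else is named. Look at the two ends of the fork before the barriers: the reaction energy in electronic energy between the separate, relaxed molecules of the two sides at ωB97M-V/def2-TZVP//B3LYP-D3(BJ)/def2-SVP in the gas phase on the unsubstituted carbon to carbonyl carbon path, -57.5 kcal/mol, and that on the substituted carbon to carbonyl carbon path, -57.0 kcal/mol, are about the same. Now, how high are the two barriers? From the unsubstituted carbon to carbonyl carbon path to the substituted carbon to carbonyl carbon path the barrier in electronic energy above the separated molecules at ωB97M-V/def2-TZVP//B3LYP-D3(BJ)/def2-SVP in the gas phase goes up by 8.4 kcal/mol, from 11.1 kcal/mol to 19.5 kcal/mol. Between the two, the unsubstituted carbon to carbonyl carbon path is favoured over the substituted carbon to carbonyl carbon path, of the paths computed.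

Does the share of bond change made at the transition state go along with the barrier in this pair?

In this pair the lower barrier in electronic energy above the separated molecules at ωB97M-V/def2-TZVP//B3LYP-D3(BJ)/def2-SVP in the gas phase goes with the smaller mean share of their change in bond order that the two forming bonds have made at the transition state.

Next comes the balance between the two new bonds on each path: the synchronicity at the transition state of the substituted carbon to carbonyl carbon path, 0.43, is larger than that at the transition state of the unsubstituted carbon to carbonyl carbon path, 0.29. Finally, go back to the level used for the geometries: the barrier in electronic energy above the separated molecules at B3LYP-D3(BJ)/def2-SVP in the gas phase on the unsubstituted carbon to carbonyl carbon path, 3.9 kcal/mol, is lower than that on the substituted carbon to carbonyl carbon path, 13.0 kcal/mol.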